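The drawn step is `c1(Cl)cc(Nc2cc(C)nc(n2)N)[c:7]([O-:4])c(c1)Cl.[CH3:1][Br:2]>>c1(N)nc(Nc2[c:7](c(Cl)cc(c2)Cl)[O:4][CH3:1])cc(C)n1.[Br-:2]`. The substrate carries its formal negative charge on O4, which sits on the ring carbon C7. One ring neighbour of C7 bears a chlorine atom; the other bears the nitrogen that links this ring to the second ring, which holds two ring nitrogens, a methyl group and an amino group. The bromomethane offers C1, with three hydrogens and Br2 on it. In the product O4-C1 is a new bond, C1-Br2 is lost, and Br2 stands apart as an anion. What happens here is a substitution of halide by an aryloxide.

How high does the saddle point lie, and which number deserves the name of barrier? Several numbers belong to this one saddle point, so the kind of energy and the place the count begins both need naming. To begin with, the scale is gas-phase electronic energy, from the separate molecules, save where noted. The neural network potential OrbMol v2 supplied both geometries and energies. For this step the calculation returns a barrier of 7.8 kcal/mol above the separate molecules, in electronic energy. The barrier is that of one initial conformer.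

What becomes of that number once vibrations and the standard state enter the energy? The treatment of low modes after Grimme gives each vibration an entropy between that of a harmonic oscillator and that of a free rotor, closer to the rotor the softer the vibration, and keeps zero-point energy and enthalpy harmonic. In free energy (Grimme's treatment of low modes, 1 atm and 298 K), the barrier counted from the separate molecules is 11.5 kcal/mol higher than in electronic energy. The step then has a barrier of 19.3 kcal/mol above the isolated molecules, in free energy.

From where is the barrier counted? The two partners can stand apart, or lie together as the pair they form. For that pair the calculation places the step at a barrier of 16.7 kcal/mol above the partners' complex, in electronic energy. Counting from the partners' complex instead of the separated molecules puts 8.9 kcal/mol on the electronic barrier. The corresponding count in the other kind of energy comes to a barrier of 17.7 kcal/mol above the partners' complex, in free energy. The potential approximates ωB97M-V in def2-TZVPD.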